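What does it take for this diazo ketone to lose its nitrogen, and how firm is the barrier for that step?

Let us start with the drawing: `COC(OC)[CH2:9][C:2](=O)[CH:5]=[N+:3]=[N-:7]>>COC(OC)[CH2:9][CH:5]=[C:2]=O.[N:3]#[N:7]`. C2 is a carbonyl carbon with two carbon neighbours. On one side stands C5, which carries a single hydrogen and the diazo unit, with the formal positive charge on N3 and the formal negative charge on N7. On the other side stands C9, a methylene carbon, and C9 in turn carries a carbon with two methoxy groups. That carbon and its methoxy groups look the same on both sides of the arrow, so we can leave them aside and watch the five labelled atoms.

Now go through the right-hand side atom by atom. C9 is bonded to C5 there, and its link to C2 is gone, so the methylene carbon has changed its neighbour: C9-C2 breaks and C9-C5 forms. C5-N3 breaks as well, and N3 and N7 leave as a free molecule of dinitrogen, drawn with a triple bond. C2-C5 rises to a double bond. The oxygen stays on C2, which now has two double bonds, one to oxygen and one to C5, and that makes the product a ketene. C5 keeps its one hydrogen and C9 keeps its two. Neither dinitrogen nor the ketene as drawn bears a formal charge. In all, two bonds break, one forms, and two more change their order, and the whole change is one step, from `COC(CC(=O)C=[N+]=[N-])OC` to `COC(CC=C=O)OC` and `N#N`.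

So how high is that step?

Energies are electronic, at B3LYP-D3(BJ)/def2-SVP; the barrier is counted from the minimum at the reactant end of the path; each number in a solvent rests on single points at the gas-phase geometries and is set against the gas phase; 0.5 kcal/mol or less counts as about the same. The calculation finds a barrier of 43.1 kcal/mol in the gas phase for this step. In the conductor-like model acetonitrile leaves the barrier unchanged to the tenth of a kcal/mol and toluene lowers it by 0.1 kcal/mol: both count as about the same as in the gas phase. In SMD acetonitrile raises the barrier by 0.6 kcal/mol and toluene raises it by 0.9 kcal/mol. For toluene SMD leaves the barrier 1.0 kcal/mol above the conductor-like model's, the larger of the two gaps between the models. The charges are IAO charges. The labelled atoms are the carbonyl carbon C2, the diazo carbon C5, the methylene carbon C9, and N3 and N7 of the diazo unit: at them C9-C2 and C5-N3 break, C9-C5 forms, and C2-C5 and N3-N7 change their order. At the transition state the labelled atoms bear 0.34 e less charge, signs aside, than at the reactant end of the path. In every 100 steps computed alike whose labelled atoms bear over 0.10 e less charge, signs aside, at the transition state, acetonitrile in the conductor-like model lowers the barrier in 31, raises it in 33 and leaves it about the same in 36: this step belongs to the 36 with about the same barrier; in SMD acetonitrile raises this step's barrier. On the same geometries the more reliable ωB97M-V/def2-TZVP gives this step a gas-phase barrier of 32.9 kcal/mol.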